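The forecaster reasoned that this would be a hydrogen shift inside one molecule. In the drawn reactant `[H]/N=N/[C:4](=[N:8]\[H])[C:3](=O)[N:9](O)[CH3:1]` the methyl carbon C1 carries H1, and the imine nitrogen N8 stands at the other end of the chain that runs through N9, C3 and C4. C1-H1 breaks and N8-H1 forms, and the drawn product is `[H]/N=N/[C:4]([NH2:8])=[C:3](\[O-])[N+:9](O)=[CH2:1]`, with a positive formal charge on N9 and a negative one on the oxygen at C3.

What would one have to know to guess how the saddle point looks? The forecaster argued that a product with separated charges should lie above the neutral reactant where nothing surrounds the molecule. It reasoned that the transition state should therefore be late. What would one have to know about the barrier? The forecaster judged the methyl hydrogen to be only weakly activated, and it thought the imine nitrogen a poor base. It pictured a bent path for the hydrogen inside the ring that could not reach a linear arrangement. The forecaster concluded that such a shift should carry a large barrier, and that the unfavourable product should push it up further. On the lengths, the forecaster expected a considerably stretched bond from carbon to hydrogen, and it expected the new bond from nitrogen to hydrogen to be already close to its finished length.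

Now to the calculation. At the saddle point the reacting atoms form a ring of six atoms. Where does H1 stand in that ring? On the acceptor side the optimised structure has N8-H1 at 1.20 Å at the transition state, against N8-H1 at 1.03 Å at the product end of the path. The blind forecast of 1.28 Å for N8-H1 at the transition state came out 0.08 Å too long, which counts as a hit. The donor side is the next thing to ask about. The bond starts as C1-H1 at 1.09 Å at the reactant end of the path and is found as C1-H1 at 1.48 Å at the transition state. For this distance, the forecast of 1.38 Å for C1-H1 came out 0.10 Å too short, which counts as a hit.

Lengths alone do not say how far a bond has changed, and a second measure is needed. By way of definition, charges are IAO charges and bond orders are Wiberg bond orders in the IAO basis, at B3LYP-D3(BJ)/def2-SVP. On that measure, N8-H1 has made 60% of its change in bond order at the transition state, and C1-H1 has made 61% of its change in bond order. As to the place of the saddle point along the path, the blind forecast that the transition state would be late holds: this is a late transition state.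

What remains is the height of the climb, and a height needs a convention. Here it is: unless something else is named, an energy here is an electronic energy at ωB97M-V/def2-TZVP on geometries from B3LYP-D3(BJ)/def2-SVP in the gas phase, and a barrier is counted from the minimum at the reactant end of the path. The two ends of the path are separated by a reaction energy of 21.7 kcal/mol in electronic energy between the minima at the two ends of the path at ωB97M-V/def2-TZVP//B3LYP-D3(BJ)/def2-SVP in the gas phase. The calculation finds a barrier in electronic energy above the minimum at the reactant end of the path at ωB97M-V/def2-TZVP//B3LYP-D3(BJ)/def2-SVP in the gas phase that comes to 49.0 kcal/mol. Concerning that energy, the blind forecast of 37.0 kcal/mol for the barrier in electronic energy above the minimum at the reactant end of the path at ωB97M-V/def2-TZVP//B3LYP-D3(BJ)/def2-SVP in the gas phase came out 12.0 kcal/mol too low.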